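`O=[N+]([O-])c1cccc([C:5]#[N+:7][O-:1])c1.[CH:6]#[CH:8]`

Five atoms make up the ring in which the bonds change: C5, N7 and O1 from one molecule, C6 and C8 from the other. The reaction as drawn: `O=[N+]([O-])c1cccc([C:5]#[N+:7][O-:1])c1.[CH:6]#[CH:8]>>O=[N+]([O-])c1cccc(-[c:5]2[n:7][o:1][cH:8][cH:6]2)c1`. The step drawn here, read from left to right, is a 1,3-dipolar cycloaddition of a nitrile oxide to an alkyne.

Reading the structures, starting with `O=[N+]([O-])c1cccc([C:5]#[N+:7][O-:1])c1`. C5 is bonded to a benzene ring that also carries a nitro group, meta to C5. C5 is joined to N7 by a triple bond. N7 has the formal plus charge, and O1 sits on N7 by a single bond and has the formal minus charge. The other molecule, `[CH:6]#[CH:8]`, is only C6 and C8 joined by a triple bond, with one hydrogen on each. The two ends of the alkyne carry the same thing, and the labels alone tell them apart.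

Now `O=[N+]([O-])c1cccc(-[c:5]2[n:7][o:1][cH:8][cH:6]2)c1`. C5 is bonded to C6 and O1 to C8, so a new ring closes, and going round it the atoms run C5, N7, O1, C8, C6. N7 and O1 carry no formal charge in that ring. Every atom of both molecules is still there, nothing leaves, and the hydrogens stay on C6 and C8. Two bonds form, C5-C6 and O1-C8, and those are the two distances to keep an eye on. The nitro group and the benzene ring are drawn alike on both sides.

Convention for these notes: energies are given in electronic energy at B3LYP-D3(BJ)/def2-SVP in the gas phase and a barrier is counted from the complex of the two partners, unless something else is named. Also, the bond orders are of Wiberg's kind, in the IAO basis and the charges are IAO charges.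

Take the two distances C5-C6 and O1-C8: 2% of the way along the stretch of the path in which the bonds change, the electronic energy at B3LYP-D3(BJ)/def2-SVP in the gas phase lies 12.4 kcal/mol above the complex of the two partners; C5-C6 measures 2.51 Å (bond order 0.08), O1-C8 measures 2.56 Å (0.07).

Where does the transition state lie? The transition state is reached at 24% of the stretch of the path in which the bonds change.

How high is the path at that point? The calculation gives a 16.4 kcal/mol barrier at B3LYP-D3(BJ)/def2-SVP in the gas phase, in electronic energy, above the complex of the two partners, and beside it stands an 18.8 kcal/mol barrier at ωB97M-V/def2-TZVP//B3LYP-D3(BJ)/def2-SVP in the gas phase, in electronic energy, above the complex of the two partners.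

How far have the two forming bonds come at the transition state? Early or late is judged here by the bond orders: on average the two forming bonds have come 19% of their way at the transition state (early under 40%, late over 60%), which makes it early; the place on the way, in per cent of the stretch, is a second measure.

The path runs in one stage.

Back to the atoms C5, C6, O1 and C8: 99% of the way along the stretch of the path in which the bonds change, the electronic energy at B3LYP-D3(BJ)/def2-SVP in the gas phase lies 69.8 kcal/mol below the complex of the two partners; C5-C6 measures 1.48 Å (bond order 1.18), O1-C8 measures 1.46 Å (1.07).

One caution: the path goes on beyond the point at 99% of that stretch: the energy there is still 7.9 kcal/mol above the minimum at the product end of the path. The step as a whole has a reaction energy of -77.7 kcal/mol at B3LYP-D3(BJ)/def2-SVP in the gas phase, in electronic energy, between the minima at the two ends of the path.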